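Let us begin with what the forecaster has in front of it: the two structures, the bonds that change, the level and the medium. It has no energy, no length and no bond order from the calculation. We put the same drawing on the board: `[H]/N=[CH:5]\[CH:3]=C.C=[C:4](C)[NH:7]N>>C=[CH:3][C:4](=C)C.[H]/N=[CH:5]\[NH:7]N`. Reading the two molecules on the left, partner A is `[H]/N=[CH:5]\[CH:3]=C`, which bears C3 and C5, and partner B is `C=[C:4](C)[NH:7]N`, which bears C4 and N7. In partner A, C3 carries a terminal methylene and is joined to C5, and C5 carries the imine nitrogen with its hydrogen. In partner B, C4 carries a terminal methylene and a methyl group and is joined to N7, and N7 carries a second nitrogen. Now we trace the changes on the board. C5-C3 breaks, N7-C4 breaks, C4-C3 forms and N7-C5 forms. The reacting atoms C3, C5, N7 and C4 form a ring of four atoms at the transition state. On the right, C3 and C4 are joined in a diene, and C5 is joined to N7.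

From this drawing the forecaster reasoned that an exchange of two single bonds between neutral closed-shell partners would have no favourable orbital pathway. It expected a barrier above those of typical pericyclic steps. It thought the groups on C4 and the methylene on C3 would help a little. The forecaster reasoned that the products would be more stabilised than the reactants, and it expected that to trim the barrier slightly. The forecaster reasoned that both bonds would break and both would form in one motion with comparable bond strengths on each side, and it concluded that the transition state would be central. It expected C5-C3 to be stretched past N7-C4 there. Because N7-C4 would start shorter and more polar, it should stretch somewhat less.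

Let us turn to the calculation and fix our terms at once: what follows is electronic energy at M06-2X/def2-TZVP on geometries from B3LYP-D3(BJ)/def2-SVP in the gas phase wherever nothing else is named, with each barrier counted from the separated molecules. How high is the climb? In the calculation, on the geometries optimised at B3LYP-D3(BJ)/def2-SVP, the saddle point's and those of the minima on both sides, the barrier in electronic energy above the separated molecules in the gas phase comes to 87.4 kcal/mol at B3LYP-D3(BJ)/def2-SVP, 93.9 kcal/mol at ωB97M-V/def2-TZVP and 92.5 kcal/mol at M06-2X/def2-TZVP. The blind forecast of 56.0 kcal/mol for the barrier in electronic energy above the separated molecules at M06-2X/def2-TZVP//B3LYP-D3(BJ)/def2-SVP in the gas phase came out 36.5 kcal/mol too low.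

How is that climb made up? The 74.3 kcal/mol of electronic energy to distort partner A, the 29.2 kcal/mol of electronic energy to distort partner B and the electronic interaction energy of -16.1 kcal/mol between them add up to the barrier of 87.4 kcal/mol in electronic energy above the separated molecules at B3LYP-D3(BJ)/def2-SVP in the gas phase. Which pair of frontier orbitals stands closest? Partner A has the HOMO of partner A at -7.3 eV at B3LYP-D3(BJ)/def2-SVP and the LUMO of partner A at -1.5 eV at B3LYP-D3(BJ)/def2-SVP. Partner B has the HOMO of partner B at -5.5 eV at B3LYP-D3(BJ)/def2-SVP and the LUMO of partner B at 1.1 eV at B3LYP-D3(BJ)/def2-SVP. Setting these side by side, the gap from the HOMO of partner B to the LUMO of partner A at B3LYP-D3(BJ)/def2-SVP, 4.1 eV, is smaller than the gap from the HOMO of partner A to the LUMO of partner B at B3LYP-D3(BJ)/def2-SVP, 8.3 eV.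

Before charges and bond orders come onto the board, we fix their meaning: the charges are IAO charges and the bond orders are of Wiberg's kind, in the IAO basis, at B3LYP-D3(BJ)/def2-SVP. Across the two partners, partner B has given up 0.22 e of charge at the transition state, and partner A has taken up 0.22 e of charge at the transition state.

Now we go through the four bonds one at a time, beginning with the pair that break. In partner A the path runs through C5-C3 at 1.47 Å at the reactant end of the path and then C5-C3 at 1.99 Å at the transition state. The forecast of 2.12 Å for C5-C3 came out 0.13 Å too long, which counts as a hit. In partner B the path runs through N7-C4 at 1.39 Å at the reactant end of the path and then N7-C4 at 1.52 Å at the transition state. The forecast of 2.02 Å for N7-C4 came out 0.50 Å too long. The new bond between the two carbons shows C4-C3 at 1.87 Å and then C4-C3 at 1.47 Å at the product end of the path. The new bond between nitrogen and carbon shows N7-C5 at 1.58 Å at the transition state and then N7-C5 at 1.38 Å at the product end of the path.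

Bond orders give us a second view of the same atoms. For the two bonds that form, the bond order of N7-C5 at the transition state, 0.76, is larger than that of C4-C3, 0.55. For the two that break, the bond order of N7-C4 at the transition state, 0.86, is larger than that of C5-C3, 0.42. How far has each bond come? Of the pair that form, C4-C3 has covered 50% of the way to its product bond order at the transition state, and N7-C5 has covered 65% of the way to its product bond order. Of the pair that break, C5-C3 has covered 62% of the way to its product bond order, and N7-C4 has covered 25% of the way to its product bond order. Comparing those two, at the transition state, N7-C4 is less advanced than C5-C3. Over all four, on average the four forming and breaking bonds stand at 50% of their change in bond order at the transition state. The calculation also gives a synchronicity of 0.83 at the transition state. The path has a single stage. On the look of the transition state, the blind forecast that the transition state would be central holds: this is a central transition state.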